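`C[Si-:7](C)[S@@H+:3]Cc1ccccc1Cl`

Take the left-hand structure as a chemist would read it at the bench. Si7 carries two methyl groups and a formal negative charge. S3 carries a formal positive charge, the hydrogen H3 and a methylene group that leads out to an aromatic ring. That ring has six carbons, and chlorine stands on the carbon next to the one bearing the methylene. Si7 and S3 are bonded to each other. The step as drawn is `C[Si-:7](C)[S@@H+:3]Cc1ccccc1Cl>>C[SiH:7](C)[S:3]Cc1ccccc1Cl`. The step drawn here, read from left to right, is a shift of a hydrogen from sulfur to silicon in the Lewis adduct of a silylene with a single thiol molecule, the second half of the insertion into the S-H bond, computed in the gas phase.

Reading across the arrow, H3 starts on S3 and ends on Si7, the atom right next door, so the move spans a single bond in the drawing. Si7-H3 forms and S3-H3 breaks. Silicon goes from three drawn bonds to four, sulfur from three to two, and both formal charges are gone on the right. Si7 and S3 stay joined on both sides, and the methyl groups, the methylene and the ring are drawn the same throughout.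

The drawing shows which atoms are involved, but it carries no energies. A chemist wants two things from this step: what it costs, and where along the way the top of the climb lies. The setting, unless another is named: electronic energy, B3LYP-D3(BJ)/def2-SVP, the gas phase, with a barrier measured from the minimum at the reactant end of the path. Bond orders are Wiberg bond orders in the IAO basis and charges are IAO charges.

Take H3 and its distances to Si7 and S3: once 3% of the stretch of the path in which the bonds change lies behind, the electronic energy at B3LYP-D3(BJ)/def2-SVP in the gas phase has come to 5.8 kcal/mol above the minimum at the reactant end of the path; Si7-H3 measures 2.40 Å (bond order 0.06), S3-H3 measures 1.37 Å (0.91).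

How high is the top of the climb? The calculation gives a barrier that comes to 8.0 kcal/mol in electronic energy above the minimum at the reactant end of the path at B3LYP-D3(BJ)/def2-SVP in the gas phase, and a barrier that comes to 12.2 kcal/mol in electronic energy above the minimum at the reactant end of the path at ωB97M-V/def2-TZVP//B3LYP-D3(BJ)/def2-SVP in the gas phase.

Where does the transition state lie? The transition state lies at 62% of the stretch of the path in which the bonds change.

Is the transition state early, central or late? Judged by how far the bond changes have come at the transition state, 53% on average (under 40% early, over 60% late), the transition state is central; the per cent of the stretch says where it lies on the way, which is another measure. Along the path the bonds change in one stage.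

Now the same two bonds, Si7-H3 and S3-H3, on the other side of the top: once 94% of the stretch of the path in which the bonds change lies behind, the electronic energy at B3LYP-D3(BJ)/def2-SVP in the gas phase has come to 1.0 kcal/mol above the minimum at the reactant end of the path; Si7-H3 measures 1.51 Å (bond order 0.84), S3-H3 measures 2.03 Å (0.11).

Still to come: the point at 94% of that stretch is not the path's end: its energy stands 56.5 kcal/mol above the minimum at the product end of the path. The whole step has a -55.5 kcal/mol reaction energy in electronic energy between the minima at the two ends of the path at B3LYP-D3(BJ)/def2-SVP in the gas phase.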